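A: The forecaster thought at once of a ring closure by attack of a nitrogen on a cumulated carbon. You see it in `C/[C:2](=[N:9]\N)[C:3](N)=[C:5]=N`. N9 is the hydrazone nitrogen, doubly bonded to C2, and C5 is the middle carbon of the cumulated unit at the other end of the chain.

B: And the chain between them?

A: C2 is joined to C3, and C3 to C5. When N9-C5 forms, a ring of four atoms closes, and the product is `[H]/N=[C:5]1/[N:9](N)[C:2](C)=[C:3]1N`. As drawn, C2-N9 drops to a single bond, C2-C3 rises to a double bond, and C3-C5 drops to a single bond.

B: How did the forecaster get from there to a barrier?

A: The forecaster reasoned that C5 should take up a lone pair readily. It thought that the amino group on N9 would make that nitrogen a stronger nucleophile. The forecaster argued that the amino group on C3 would keep C5 polarized. The methyl group on C2 was expected to stay a spectator.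

B: That speaks for an easy closure. What did it set against that?

A: The forecaster reasoned that bending the linear cumulated unit would cost energy, and that closing so small a ring would cost energy too. It expected a barrier above that of an open addition to such a carbon. It also expected the polar character of the attack to keep the barrier under that of an all-carbon four-electron ring closure.

B: And the geometry at the saddle point?

A: The new bond should be neither very stretched nor almost complete, the forecaster thought. It expected no strong driving force and mistakenly thought that both partners would have to pyramidalize, though C5 only goes from linear to trigonal planar. From these two thoughts the forecaster concluded that the transition state would sit in the middle of the path.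

B: Then the calculation. Begin with the course of the path.

A: According to the calculation, the path runs in one stage. At the saddle point the calculation gives an N9-C5 distance of 1.98 Å at the transition state, and the forecast of 2.05 Å for N9-C5 is 0.07 Å longer than the calculated value and counts as a hit.

B: Where does that distance end up?

A: The calculation gives an N9-C5 distance of 1.46 Å at the product end of the path.

B: What about the energy? State the convention before any value.

A: The convention is this: unless something else is named, an energy here is an electronic energy at ωB97M-V/def2-TZVP on geometries from B3LYP-D3(BJ)/def2-SVP in the gas phase, and a barrier is counted from the minimum at the reactant end of the path. For the change across the step the calculation gives a reaction energy in electronic energy between the minima at the two ends of the path at ωB97M-V/def2-TZVP//B3LYP-D3(BJ)/def2-SVP in the gas phase that comes to -0.4 kcal/mol.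

B: And the climb?

A: The calculation gives a 22.0 kcal/mol barrier in electronic energy above the minimum at the reactant end of the path at ωB97M-V/def2-TZVP//B3LYP-D3(BJ)/def2-SVP in the gas phase. On the barrier: the blind forecast of 28.0 kcal/mol for the barrier in electronic energy above the minimum at the reactant end of the path at ωB97M-V/def2-TZVP//B3LYP-D3(BJ)/def2-SVP in the gas phase lies 6.0 kcal/mol over the calculated value.

B: How far have the bonds come at the saddle point?

A: A word on the quantities: the bond orders are of Wiberg's kind, in the IAO basis and the charges are IAO charges, at B3LYP-D3(BJ)/def2-SVP. The new bond shows an N9-C5 bond order of 0.45 at the transition state, and N9-C5 has made 43% of its change in bond order.

B: And the three bonds of the old chain?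

A: The calculation gives a C2-N9 bond order of 1.38, a C2-C3 bond order of 1.30 and a C3-C5 bond order of 1.28.

B: That leaves the position of the transition state.

A: On the position: the blind forecast that the transition state would be central holds: the transition state is central.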